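`C/[N:3]=[CH:7]/[CH:9]=[C:8](/c1ccco1)[CH3:1]`

The nitrogen N3 carries a methyl group and is joined by a double bond to C7. C7 is bonded to C9, and C9 is joined by a double bond to C8. C8 bears a furan ring and the methyl carbon C1, and H1 is one of the hydrogens on C1. The step as drawn is `C/[N:3]=[CH:7]/[CH:9]=[C:8](/c1ccco1)[CH3:1]>>C[NH:3]/[CH:7]=[CH:9]\[C:8](c1ccco1)=[CH2:1]`. As drawn, from left to right, this step is a [1,5] sigmatropic shift of hydrogen from a methyl group, cis to the imine carbon and facing the lone pair of nitrogen, to the nitrogen of a 1-azadiene, giving a dienamine. H1 leaves C1: H1-C1 breaks and H1-N3 forms. In the drawn product C1-C8 rises to a double bond, C8-C9 drops to a single bond, C9-C7 rises to a double bond and C7-N3 drops to a single bond. N3 then carries the former H1 beside its methyl group, and C1 has become a methylene end next to the furan-bearing C8.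

The forecaster reasoned that H1 would be bound partly to both C1 and N3 at the saddle point, and that the chain would be delocalised over its whole length there. It concluded that the path would run in one stage through that single saddle point, with no intermediate. The forecaster expected the transition state to sit about midway between the two ends of the path. The bond to C1 and the bond to N3 should be equally developed there, and the two changes should run together. The forecaster argued that the chain would have to distort into a ring and lose part of its conjugation, and that the barrier would be paid for in this way.

The calculation now takes over from the structures. What follows is electronic energy at B3LYP-D3(BJ)/def2-SVP in the gas phase, with each barrier counted from the minimum at the reactant end of the path, wherever nothing else is named. For the bonds, the bond orders are of Wiberg's kind, in the IAO basis. Where on the path does the transition state lie? The transition state comes at 48% of the stretch of the path in which the bonds change. The blind forecast that the transition state would be central holds: judged by how far the bond changes have come at the transition state, 53% on average (under 40% early, over 60% late), the transition state is central; the per cent of the stretch says where it lies on the way, which is another measure. The height of this saddle point is given by the calculation as a 29.0 kcal/mol barrier above the minimum at the reactant end of the path, in electronic energy at ωB97M-V/def2-TZVP//B3LYP-D3(BJ)/def2-SVP in the gas phase. Beside it stands a 25.4 kcal/mol barrier above the minimum at the reactant end of the path, in electronic energy at B3LYP-D3(BJ)/def2-SVP in the gas phase. The blind forecast of 35.0 kcal/mol for the barrier in electronic energy above the minimum at the reactant end of the path at B3LYP-D3(BJ)/def2-SVP in the gas phase was 9.6 kcal/mol too high. The blind forecast that the path would run in one stage holds: the path has a single stage.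

The atoms to look at next are H1, C1 and N3. Once 51% of the stretch of the path in which the bonds change lies behind, the electronic energy at B3LYP-D3(BJ)/def2-SVP in the gas phase has come to 25.1 kcal/mol above the minimum at the reactant end of the path; H1-N3 measures 1.25 Å (bond order 0.52), H1-C1 measures 1.46 Å (0.37). What is the sequence of the changes at H1-C1 and H1-N3? The blind forecast that the two bonds would change together along the path is left without a verdict here. The next look goes to H1-N3 and H1-C1 once more. Once 95% of the stretch of the path in which the bonds change lies behind, the electronic energy at B3LYP-D3(BJ)/def2-SVP in the gas phase has come to 12.2 kcal/mol above the minimum at the reactant end of the path; H1-N3 measures 1.02 Å (bond order 0.83), H1-C1 measures 1.92 Å (0.06). At 95% of that stretch the path is not yet at its end: the energy there lies 6.5 kcal/mol above the minimum at the product end of the path. The calculation gives a reaction energy that comes to 5.7 kcal/mol between the minima at the two ends of the path, in electronic energy at B3LYP-D3(BJ)/def2-SVP in the gas phase.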